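`C/[CH:1]=[CH:4]/[CH2:8][O:2]/[CH:7]=[CH:3]/c1cc(F)cc(F)c1`

At the saddle point the reacting atoms form a ring of six, C1, C4, C8, O2, C7 and C3, in a chair. The reaction as drawn is `C/[CH:1]=[CH:4]/[CH2:8][O:2]/[CH:7]=[CH:3]/c1cc(F)cc(F)c1>>C[C@@H:1]([CH:4]=[CH2:8])[C@@H:3](c1cc(F)cc(F)c1)[CH:7]=[O:2]`. Read the chain on the left from its methyl end: C1 carries the methyl group and is double-bonded to C4, C4 is joined to C8, C8 to O2, O2 to C7, and C7 is double-bonded to C3, which carries the difluorophenyl ring. On the right, C3-C1 is a new bond and O2-C8 is lost. C7-O2 rises to a double bond, giving the aldehyde. C8-C4 rises to a double bond, giving the vinyl group. C3-C7 drops to a single bond, and so does C4-C1. The step drawn here, read from left to right, is a Claisen-type [3,3]-sigmatropic rearrangement of an allyl vinyl or allyl aryl ether, sulfide or amine.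

A synthetic chemist reading this wants to know two things. How high is the climb from the reactant to this saddle point? And how far does that number differ from level to level, with the structures left alone? The saddle point and the minima on both sides were optimised at B3LYP-D3(BJ)/def2-SVP in gas phase, and every other level here is a single point on those structures. What follows is electronic energy at B3LYP-D3(BJ)/def2-SVP in the gas phase, with each barrier counted from the reactant at its lowest located minimum, wherever nothing else is named. The calculation gives this rearrangement a 24.6 kcal/mol barrier above the reactant at its lowest located minimum, in electronic energy at B3LYP-D3(BJ)/def2-SVP in the gas phase. Changing only the basis set brings a 23.0 kcal/mol barrier above the reactant at its lowest located minimum, in electronic energy at B3LYP-D3(BJ)/6-31G(d)//B3LYP-D3(BJ)/def2-SVP in the gas phase. A second functional, on the basis set of the optimisation, returns a 28.1 kcal/mol barrier above the reactant at its lowest located minimum, in electronic energy at PBE0-D3(BJ)/def2-SVP//B3LYP-D3(BJ)/def2-SVP in the gas phase. That functional on another basis set comes out with a 27.0 kcal/mol barrier above the reactant at its lowest located minimum, in electronic energy at PBE0-D3(BJ)/def2-TZVP//B3LYP-D3(BJ)/def2-SVP in the gas phase. A further level brings a 30.3 kcal/mol barrier above the reactant at its lowest located minimum, in electronic energy at M06-2X/6-311+G(d,p)//B3LYP-D3(BJ)/def2-SVP in the gas phase. The last of the set returns a 30.7 kcal/mol barrier above the reactant at its lowest located minimum, in electronic energy at ωB97X-D/def2-TZVP//B3LYP-D3(BJ)/def2-SVP in the gas phase.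

Now the reaction energies, taken in the same order. The level of the structures gives a -9.8 kcal/mol reaction energy between the reactant and the product, each at its lowest located minimum, in electronic energy at B3LYP-D3(BJ)/def2-SVP in the gas phase. Changing only the basis set brings a -10.6 kcal/mol reaction energy between the reactant and the product, each at its lowest located minimum, in electronic energy at B3LYP-D3(BJ)/6-31G(d)//B3LYP-D3(BJ)/def2-SVP in the gas phase. The second functional returns a -10.7 kcal/mol reaction energy between the reactant and the product, each at its lowest located minimum, in electronic energy at PBE0-D3(BJ)/def2-SVP//B3LYP-D3(BJ)/def2-SVP in the gas phase. On its other basis set comes a -9.8 kcal/mol reaction energy between the reactant and the product, each at its lowest located minimum, in electronic energy at PBE0-D3(BJ)/def2-TZVP//B3LYP-D3(BJ)/def2-SVP in the gas phase. The further level brings a -11.9 kcal/mol reaction energy between the reactant and the product, each at its lowest located minimum, in electronic energy at M06-2X/6-311+G(d,p)//B3LYP-D3(BJ)/def2-SVP in the gas phase. The last of the set returns a -11.9 kcal/mol reaction energy between the reactant and the product, each at its lowest located minimum, in electronic energy at ωB97X-D/def2-TZVP//B3LYP-D3(BJ)/def2-SVP in the gas phase.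

How far does each barrier stand from the one at the level of the structures? Beginning with the change of basis set, set against B3LYP-D3(BJ)/def2-SVP, B3LYP-D3(BJ)/6-31G(d)//B3LYP-D3(BJ)/def2-SVP lowers the barrier, counted from the reactant at its lowest located minimum, by 1.6 kcal/mol; both barriers are in electronic energy in the gas phase. For the second functional on the same basis set, set against B3LYP-D3(BJ)/def2-SVP, PBE0-D3(BJ)/def2-SVP//B3LYP-D3(BJ)/def2-SVP raises the barrier, counted from the reactant at its lowest located minimum, by 3.5 kcal/mol; both barriers are in electronic energy in the gas phase. With that functional on its other basis set, set against B3LYP-D3(BJ)/def2-SVP, PBE0-D3(BJ)/def2-TZVP//B3LYP-D3(BJ)/def2-SVP raises the barrier, counted from the reactant at its lowest located minimum, by 2.4 kcal/mol; both barriers are in electronic energy in the gas phase. Next in the row, set against B3LYP-D3(BJ)/def2-SVP, M06-2X/6-311+G(d,p)//B3LYP-D3(BJ)/def2-SVP raises the barrier, counted from the reactant at its lowest located minimum, by 5.7 kcal/mol; both barriers are in electronic energy in the gas phase. For the last of the set, set against B3LYP-D3(BJ)/def2-SVP, ωB97X-D/def2-TZVP//B3LYP-D3(BJ)/def2-SVP raises the barrier, counted from the reactant at its lowest located minimum, by 6.1 kcal/mol; both barriers are in electronic energy in the gas phase.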